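`CO[Si](OC)(OC)/[CH:2]=[CH:3]/C(=[OH+])[CH:6]=[CH2:1]`

At the reactant end of the path the molecule is an open-chain cation, and C1 and C2 share no bond. The step as drawn is `CO[Si](OC)(OC)/[CH:2]=[CH:3]/C(=[OH+])[CH:6]=[CH2:1]>>CO[Si](OC)(OC)[C@H:2]1[CH2:1][CH+:6]C(O)=[CH:3]1`. The step drawn here, read from left to right, is a Nazarov cyclisation.

The reactant has a chain of five carbons. C1 is a methylene end, double-bonded to C6. C6 is attached to the central carbon of the chain, which carries a protonated oxygen, and the positive charge is drawn on that oxygen. The central carbon is also attached to C3, and C3 is double-bonded to C2. C2 carries one hydrogen and the trimethoxysilyl group. The three methoxy groups on silicon take no part in the bonds that change.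

Setting the two drawings side by side, C1-C2 forms as a new bond. C1-C6 drops to a single bond, and C3-C2 drops to a single bond, as does the double bond between the central carbon and its oxygen. The drawn product holds a five-membered carbon ring. The trimethoxysilyl group stays on C2. In the ring a double bond joins C3 to the carbon that bears the hydroxyl group, and the positive charge is drawn on C6. The oxygen keeps its hydrogen. The drawings fix the atoms at the two ends of the step; the energies and the course of the bond changes remain open.

What follows is electronic energy at B3LYP-D3(BJ)/def2-SVP in the gas phase wherever nothing else is named, with each barrier counted from the minimum at the reactant end of the path. Charges are IAO charges and bond orders are Wiberg bond orders in the IAO basis.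

The bond to read along the path is C1-C2, between the methylene end and the silyl-bearing carbon. At 4% of the stretch of the path in which the bonds change the electronic energy at B3LYP-D3(BJ)/def2-SVP in the gas phase is 8.0 kcal/mol above the minimum at the reactant end of the path, with C1-C2 at 2.68 Å (bond order 0.09). At the next point the pair to read is again C1 and C2. At 49% of that stretch the energy is 15.4 kcal/mol, with C1-C2 at 2.23 Å (bond order 0.30). At 49% of that stretch the path is not yet at its end: the energy there lies 27.3 kcal/mol above the minimum at the product end of the path. The calculation gives a -11.9 kcal/mol reaction energy in electronic energy between the minima at the two ends of the path at B3LYP-D3(BJ)/def2-SVP in the gas phase.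

Where does the transition state lie? The transition state lies at 63% of the stretch of the path in which the bonds change, and judged by how far the bond changes have come, the transition state is central. At what point of the stretch does the change in C1-C2 reach its midpoint? C1-C2 is half changed at 66% of the stretch of the path in which the bonds change. How high is the barrier? The climb comes out as a barrier of 16.4 kcal/mol in electronic energy above the minimum at the reactant end of the path at B3LYP-D3(BJ)/def2-SVP in the gas phase, beside a barrier of 16.2 kcal/mol in electronic energy above the minimum at the reactant end of the path at ωB97M-V/def2-TZVP//B3LYP-D3(BJ)/def2-SVP in the gas phase. Do C1-C2, C1-C6 and C3-C2 change in separate stages, or in a single run? Along the path the bonds change in one stage.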